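Which bonds change in the step `CC[S@@:7]([CH2:3][CH3:8])=[N:6]S(=O)(=O)C1CC1>>[CH2:8]=[CH2:3].CC[S:7][NH:6]S(=O)(=O)C1CC1`? In `CC[S:7]([CH2:3][CH3:8])=[N:6]S(=O)(=O)C1CC1`, S7 bears two ethyl groups and a double bond to N6, and N6 bears a cyclopropylsulfonyl group. The step drawn here, read from left to right, is a syn elimination of a sulfilimine over five centres, the nitrogen taking the beta hydrogen, giving an alkene and a sulfenamide. In the labelled ethyl group, C3 is bonded to S7 and C8 is the methyl carbon, with H8 as one of its three hydrogens. H8 passes from C8 to N6: the C8-H8 bond breaks and the N6-H8 bond forms. The C3-S7 bond breaks in the same step. C8-C3 rises to a double bond, and these two carbons make up ethene, `[CH2:8]=[CH2:3]`, with a methylene end at each carbon. The other product is the sulfenamide `CC[S:7][NH:6]S(=O)(=O)C1CC1`, in which S7 is bonded to an ethyl group and to N6, and N6 bears the former H8 and the sulfonyl sulfur. The sulfur-nitrogen bond is drawn double in the reactant and single in the sulfenamide. No formal charge is drawn on any of the three molecules.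

A barrier is counted from the reactant at its lowest located minimum; every structure stays as optimised in the gas phase; a solvent model changes the energy alone; every barrier here is an electronic energy at B3LYP-D3(BJ)/def2-SVP. The barrier of this step is 23.0 kcal/mol in the gas phase, 25.0 kcal/mol in a conductor-like polarizable continuum model of toluene, a shift of +2.0 kcal/mol with the change of medium. Taking the 75 counted steps of the class together, the same change of medium shifts the barrier by +1.7 kcal/mol in the median, and by +0.7 kcal/mol to +2.5 kcal/mol in eight of ten; this step is one of the counted; it lies within that span. If a further step of this class is in question, add 1.7 kcal/mol to its barrier in the gas phase to estimate the one in the conductor-like model of toluene, in most cases within 1.0 kcal/mol (so far does the span reach from its median); what the margin covers is the shift's spread among the counted steps, not a model's error; more than half of the median shift is margin here (1.0 kcal/mol of 1.7 kcal/mol): the direction carries to a further step, the size much less so. Taking this step as the case, 23.0 kcal/mol plus 1.7 kcal/mol is 24.7 kcal/mol; computed in the conductor-like model of toluene, the barrier is 25.0 kcal/mol; the gap, 0.3 kcal/mol, lies inside the margin; the barrier in the gas phase, left as it is, lies 2.0 kcal/mol from the value computed in the conductor-like model of toluene.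

How often such an estimate holds was counted on some computed cases of the class; for further cases it may hold less often.

B3LYP-D3(BJ)/def2-SVP puts this step's gas-phase barrier too low: on the same geometries ωB97M-V/def2-TZVP gives 34.1 kcal/mol.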